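In `C/[N+:8]([CH2-:4])=[CH:6]\C#N.CC(C)(C)[CH:1]=[CH2:5]>>CC(C)(C)[C@@H:1]1[CH2:4][N:8](C)[C@H:6](C#N)[CH2:5]1` the bonds to be made are C6-C5 and C4-C1, C5-C1 and N8-C6 each drop to a single bond, and no bond breaks. The step drawn here, read from left to right, is a 1,3-dipolar cycloaddition of an azomethine ylide to an alkene.

Start with the left-hand partner, `C/[N+:8]([CH2-:4])=[CH:6]\C#N`. Its centre is N8, a nitrogen with a formal plus charge that holds three carbons: a methyl group, C4 and C6. C4 is a methylene end with a formal minus charge, and it carries nothing but its two hydrogens. C6 is drawn doubly bonded to N8; it has one hydrogen and carries the cyano group. Read as a chain, the working part of this molecule is the three atoms C4, N8 and C6, and its two outer atoms are the ones that take up new bonds. The methyl group on N8 stays a spectator in the drawing.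

The other partner is `CC(C)(C)[CH:1]=[CH2:5]`. Its double bond joins C1 and C5. C5 is a plain methylene end with two hydrogens. C1 has one hydrogen and carries the tert-butyl group, whose central carbon holds three methyl groups and is attached directly to C1.

Now pair the ends. C4, the bare methylene end of the first partner, goes onto C1, the alkene carbon with the tert-butyl group. C6, the carbon with the cyano group, goes onto C5, the bare end of the alkene. Both new bonds belong to this one step. No hydrogen moves and no group leaves, and every atom of the two partners ends up in one molecule.

That molecule is `CC(C)(C)[C@@H:1]1[CH2:4][N:8](C)[C@H:6](C#N)[CH2:5]1`. Its ring has five atoms, four carbons and one nitrogen, and walking round it gives C1, C4, N8, C6, C5 and back to C1. The formal charges of the first partner are gone, and N8 is a ring nitrogen that still has its methyl group. C1 still has the tert-butyl group and C6 the cyano group, and C5 stands between these two substituted carbons. As drawn, C1 and C6 are both stereocentres, each with one hydrogen. The transition state of this step has the endo shape.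

Counted from the complex of the two partners, the energies are electronic, at B3LYP-D3(BJ)/def2-SVP in the gas phase; how far a bond has come is measured by the share made of its change in Wiberg bond order from end to end of the path. The barrier comes to 7.8 kcal/mol, the reaction energy to -46.4 kcal/mol. The saddle point in numbers: C6-C5 2.40 Å (bond order 0.28) and C4-C1 2.39 Å (bond order 0.30). On the mean the two forming bonds have come 29% of their way at the saddle point; the 258 steps of its class computed alike show a median of 27%, eight of ten between 20% and 30%: this step lies at the upper edge of that span, within a point of its end. Of these steps the half with a reaction energy of -43.0 kcal/mol or under has its saddle points at a median of 26%, the other half at 27%: within a point of each other: in this class the two halves do not part; this step is of the more downhill half. Its class beside two others computed alike, in the order of their median reaction energies; each gives that median and the median of how far the bonds have come at the saddle points: this step's own class, 258 steps: -43.0 kcal/mol, 27%; 54 steps of the kind a ring closure of an alpha-diazoimine to a 1,2,3-triazole: -22.4 kcal/mol, 20%; 158 steps of the kind a loss of carbon monoxide from a furan-2,3-dione to an alpha-oxoketene: +18.8 kcal/mol, 69%. Within 7 points of the median of this step's class: there lie eight of ten or more of its steps, and so much a next step of the class has to allow for. For steps of this kind the more reliable ωB97M-V/def2-TZVP puts the reaction energy about 9 kcal/mol lower than B3LYP-D3(BJ)/def2-SVP does, which would make it about -55 kcal/mol for this step. At ωB97M-V/def2-TZVP the median reaction energy for this step's class would be about -52 kcal/mol in place of -43.0 kcal/mol.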